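`O=[C:6]=[C:9](Cl)Cl.C1CC([CH:7]=[O:8])C1`

The bonds to be made are C9-C7 and C6-O8. Two bonds of the starting molecules change as well. In `O=[C:6]=[C:9](Cl)Cl` a double bond joins C6 and C9, and in `[O:8]=[CH:7]C1CCC1` a double bond joins C7 and O8; C9-C6 and C7-O8 each drop to a single bond. C9 carries the two chlorine atoms, and C7 carries the cyclobutyl group and one hydrogen. In `O=[C:6]1[O:8][C@@H:7](C2CCC2)[C:9]1(Cl)Cl` the atoms C6, C9, C7 and O8 form a four-membered ring, and C6 keeps its doubly bonded oxygen. All four changes belong to the same step.

The saddle point of this step and the minima on both sides were optimised at B3LYP-D3(BJ)/def2-SVP in the gas phase. Every other level met below is a single point on those geometries.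

What does a change of level do to the barrier of this one saddle point? How high is the barrier at each level? And how do the two ends of the step lie at each of them? The level is B3LYP-D3(BJ)/def2-SVP in the gas phase and the energies are given in electronic energy, unless something else is named; a barrier is counted from the separated molecules.

Begin with the shifts, one level at a time. In electronic energy in the gas phase, the change from B3LYP-D3(BJ)/def2-SVP to B3LYP/6-31G(d)//B3LYP-D3(BJ)/def2-SVP raises the barrier, counted from the separated molecules, by 5.6 kcal/mol. The next level keeps the same name before the slash and has another basis set behind it: in electronic energy in the gas phase, the change from B3LYP-D3(BJ)/def2-SVP to B3LYP/def2-SVP//B3LYP-D3(BJ)/def2-SVP raises the barrier, counted from the separated molecules, by 6.1 kcal/mol. The third level carries the name of the geometry's own level before the slash, again with another basis set behind it: in electronic energy in the gas phase, the change from B3LYP-D3(BJ)/def2-SVP to B3LYP-D3(BJ)/def2-TZVP//B3LYP-D3(BJ)/def2-SVP raises the barrier, counted from the separated molecules, by 3.8 kcal/mol. The fourth level carries another name on both sides of the slash: in electronic energy in the gas phase, the change from B3LYP-D3(BJ)/def2-SVP to M06-2X/6-311+G(d,p)//B3LYP-D3(BJ)/def2-SVP raises the barrier, counted from the separated molecules, by 4.5 kcal/mol.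

Now the barriers themselves, in the same order of levels. The calculation finds a 10.7 kcal/mol barrier in electronic energy above the separated molecules at B3LYP-D3(BJ)/def2-SVP in the gas phase as the starting entry. The next entry is a 16.3 kcal/mol barrier in electronic energy above the separated molecules at B3LYP/6-31G(d)//B3LYP-D3(BJ)/def2-SVP in the gas phase. Behind it stands a 16.8 kcal/mol barrier in electronic energy above the separated molecules at B3LYP/def2-SVP//B3LYP-D3(BJ)/def2-SVP in the gas phase. Then comes a 14.4 kcal/mol barrier in electronic energy above the separated molecules at B3LYP-D3(BJ)/def2-TZVP//B3LYP-D3(BJ)/def2-SVP in the gas phase. The list closes with a 15.1 kcal/mol barrier in electronic energy above the separated molecules at M06-2X/6-311+G(d,p)//B3LYP-D3(BJ)/def2-SVP in the gas phase.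

The last question concerns the two ends of the step, `O=C=C(Cl)Cl` with `O=CC1CCC1` on one side and `O=C1O[C@@H](C2CCC2)C1(Cl)Cl` on the other. How do they lie relative to each other? The optimised minima come with a reaction energy in electronic energy between the separate, relaxed molecules of the two sides at B3LYP-D3(BJ)/def2-SVP in the gas phase that comes to -42.8 kcal/mol. The order of levels stays as before, and its next entry is a reaction energy in electronic energy between the separate, relaxed molecules of the two sides at B3LYP/6-31G(d)//B3LYP-D3(BJ)/def2-SVP in the gas phase that comes to -36.4 kcal/mol. Behind that stands a reaction energy in electronic energy between the separate, relaxed molecules of the two sides at B3LYP/def2-SVP//B3LYP-D3(BJ)/def2-SVP in the gas phase that comes to -36.1 kcal/mol. The entry that comes next is a reaction energy in electronic energy between the separate, relaxed molecules of the two sides at B3LYP-D3(BJ)/def2-TZVP//B3LYP-D3(BJ)/def2-SVP in the gas phase that comes to -36.0 kcal/mol. Closing the list is a reaction energy in electronic energy between the separate, relaxed molecules of the two sides at M06-2X/6-311+G(d,p)//B3LYP-D3(BJ)/def2-SVP in the gas phase that comes to -43.6 kcal/mol.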